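Notes to self on the loss of dihydrogen from the formamide end of `[H]/N=C\C(N)[NH:7][CH:8]=O`. The bonds at stake: C8-H8 breaks, N7-H7 breaks, and H7-H8 forms. With labels the whole thing is `[H]/N=C\C(N)[NH:7][CH:8]=O>>[H]/N=C\C(N)[N:7]=[C:8]=O.[H][H]`.

Reading the drawing. N7 is the amide nitrogen. It carries H7 and is bonded to C8, the formyl carbon, which carries H8 and the carbonyl oxygen. The two hydrogens that leave sit on neighbouring atoms. In the product `[H]/N=C\C(N)N=C=O` the nitrogen and the carbon are drawn with a double bond between them, and the carbon keeps its double bond to oxygen. The other product is `[H][H]`. The imine and the amino group on the rest of the chain are drawn the same on both sides of the arrow.

The reacting atoms H8, C8, N7 and H7 form a ring of four atoms at the transition state.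

Questions to carry along the path. How do the two breaking bonds stand relative to each other? Where does the transition state lie? How high is the top? How far apart are H7 and H8 at each stop?

Conventions, so I do not trip over them when I come back to this: by bond order is meant the Wiberg bond order in the IAO basis. Also, energies are given in electronic energy at B3LYP-D3(BJ)/def2-SVP in the gas phase, unless something else is named, and a barrier is counted from the minimum at the reactant end of the path.

Stop one, on the way up. Things to check here are the gap between the two hydrogens and how much bond each of them still has to its heavy atom. The computed path says that at 23% of the stretch of the path in which the bonds change the electronic energy at B3LYP-D3(BJ)/def2-SVP in the gas phase is 67.1 kcal/mol above the minimum at the reactant end of the path, with H7-H8 at 1.26 Å (bond order 0.09), C8-H8 at 1.39 Å (0.65), N7-H7 at 1.17 Å (0.68).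

On the two bonds that break, the calculation finds that along the path N7-H7 and C8-H8 change together. To pin each one down: C8-H8 reaches half of its change at 37% of the stretch of the path in which the bonds change, and N7-H7 reaches half of its change at 37% of that stretch. For the new bond, H7-H8 reaches half of its change at 52% of that stretch.

Next, the location of the top. In the calculation the transition state comes at 43% of that stretch. Going by the bonds, judged by how far the bond changes have come, the transition state is central. For the shape of the profile, the path has a single stage.

Stop two, on the product side of the top. The same three distances and bond orders are the thing to look at again, read against stop one. Here at 53% of the stretch of the path in which the bonds change the electronic energy at B3LYP-D3(BJ)/def2-SVP in the gas phase is 78.9 kcal/mol above the minimum at the reactant end of the path, with H7-H8 at 0.89 Å (bond order 0.53), C8-H8 at 1.58 Å (0.23), N7-H7 at 1.49 Å (0.18).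

Last question, the height of the climb. Along the path itself the top corresponds to a barrier of 82.4 kcal/mol in electronic energy above the minimum at the reactant end of the path at B3LYP-D3(BJ)/def2-SVP in the gas phase. A single-point energy on the same geometries yields a barrier of 84.3 kcal/mol in electronic energy above the minimum at the reactant end of the path at ωB97M-V/def2-TZVP//B3LYP-D3(BJ)/def2-SVP in the gas phase.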